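`O=[C:9]([C@H:3](NS(=O)(c1c2c(ccc1)[nH]cc2)=O)CCn1c(ccc1)C#N)[N:4]1[CH2:8][CH2:6][CH:7]([C:1](F)(F)F)[CH2:5][CH2:2]1`

Every bond stays put on both sides of this step: the amide at C9-N4, the trifluoromethyl group on C7, the sulfonamide and indole on the chain at C3. We put the molecule on the board: `O=[C:9]([C@H:3](NS(=O)(c1c2c(ccc1)[nH]cc2)=O)CCn1c(ccc1)C#N)[N:4]1[CH2:8][CH2:6][CH:7]([C:1](F)(F)F)[CH2:5][CH2:2]1`

We read the moving part off the ring atoms, C8-C6-C7-C5-C2-N4, with N4 carrying the carbonyl C9. The motion is a piperidine ring passing out of its chair. We keep the amide nitrogen inside the loop of moving atoms. The neural network potential OrbMol v2 provided both energies and geometries. In the chair, C1 on C7 is equatorial. From the chair the ring passes to a twist-boat.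

The forecaster began at N4, which stayed almost flat as its lone pair was shared with the carbonyl C9, and reasoned that this eased the torsions about N4 and left the ring somewhat easier to distort than a plain cyclohexane. The path was pictured passing over a half-chair-like crest with C8, C6, C7, C5 and C2 approaching eclipsing, and the cheaper torsion about N4 put that crest slightly below the cyclohexane-like value. The trifluoromethyl group was judged to keep pointing away from the ring in the twist-boat, adding little, apart from a small penalty at the crest from eclipsing of C7 with C5 and C6. The amide was taken to hold its conjugation throughout, while C2 and C8, sitting beside the carbonyl oxygen and the substituted C3, were thought to lose a little strain as the ring twisted, lowering the end point. The sulfonamide and indole on C3 were treated as remote spectators, with the hydrogen bond from the sulfonamide to the carbonyl persisting in the gas phase. The twist-boat was therefore placed above the chair by a little below the carbocyclic value.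

We now turn to the calculation. Barriers start from the starting minimum, in gas-phase electronic energy. The path out of the chair climbs to a saddle point 5.8 kcal/mol above the start. The barrier rests on one starting conformer. The forecast of 9.5 kcal/mol for the barrier lay 3.7 kcal/mol too high. The ring's puckering amplitude reads 0.62 Å at the saddle point, against 0.56 Å in the chair and 0.79 Å in the twist-boat. The departure from flat about C9-N4 measures about 0° at the saddle point. Past the crest we descend into the end minimum. Counted from the start, the final form is 1.2 kcal/mol higher. Standing there, we face a barrier of 4.6 kcal/mol for the way back. The guess for the end minus the start, 4.6 kcal/mol, came out 3.4 kcal/mol too high. The potential imitates ωB97M-V with def2-TZVPD. We write the verdicts beside the curve and redraw the side chain on C3 unchanged. This is the first leg of a ring inversion; the way on to the other chair was not computed.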